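Here is the step on the board: `N#CC[N:7]=[N+:8]=[N-:5].COC(=O)C1=CC(=O)[CH:3]=[CH:6]C1=O>>COC(=O)C1=CC(=O)[C@H:3]2[N:7](CC#N)[N:8]=[N:5][C@H:6]2C1=O`. On the left, N7 carries a methylene group that bears the cyano group, N8 is the central nitrogen with its formal plus charge, and N5 is the terminal nitrogen with its formal minus charge. In the other reactant, C3 and C6 are the two ends of a double bond in a six-membered ring, and each of them stands next to a ring carbonyl carbon. The ester group sits on the other ring double bond. Two bonds form, N7-C3 and N5-C6. The product then holds a five-membered ring fused to the six-membered ring. C3-C6 drops to a single bond, and N7-N8 drops to a single bond.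

As drawn, from left to right, this step is a 1,3-dipolar cycloaddition of an azide to an alkene.

How high is the pass, going by the structures alone? The forecaster reasoned that the two carbonyl groups and the ester-bearing ring would make the C3-C6 double bond strongly electron deficient. The forecaster judged that the cyanomethyl group on N7 would lower the nucleophilicity of the azide only slightly. One would expect a barrier below that of an unactivated alkene. It expected a real price all the same because two new sigma bonds would have to form while the ring conjugation was interrupted.

And the overall energy? The forecaster reasoned that swapping one carbon-carbon pi bond and one nitrogen-nitrogen pi bond for two new sigma bonds would pay well. It expected the lost ring conjugation and the fused bicycle to work against that gain. The step should still come out clearly downhill.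

Now we fix our convention: unless something else is named, an energy here is an electronic energy at ωB97M-V/def2-TZVP on geometries from B3LYP-D3(BJ)/def2-SVP in the gas phase and a barrier is counted from the separated molecules. The saddle point carries a barrier of 13.5 kcal/mol in electronic energy above the separated molecules at ωB97M-V/def2-TZVP//B3LYP-D3(BJ)/def2-SVP in the gas phase. The blind forecast of 15.0 kcal/mol for the barrier in electronic energy above the separated molecules at ωB97M-V/def2-TZVP//B3LYP-D3(BJ)/def2-SVP in the gas phase came out 1.5 kcal/mol too high, which counts as a hit.

From where do we count? The two partners can also sit at the reactant end of the path as a complex, and that minimum is a starting point of its own. The same saddle point also has a barrier of 20.7 kcal/mol in electronic energy above the complex of the two partners at ωB97M-V/def2-TZVP//B3LYP-D3(BJ)/def2-SVP in the gas phase. Counted from the complex of the two partners the barrier in electronic energy at B3LYP-D3(BJ)/def2-SVP in the gas phase is 10.0 kcal/mol higher than counted from the separated molecules. Keep basis-set superposition in mind: with a double-zeta basis, partners that sit close use each other's basis functions, so the complex and the saddle point both come out a few kcal/mol too low relative to the separated molecules.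

Let us leave the zero alone now, keep the structures on the board and change only the method.

One set of structures, the saddle point and the minima on both sides as optimised at B3LYP-D3(BJ)/def2-SVP, gives a barrier in electronic energy above the separated molecules in the gas phase of 7.5 kcal/mol at B3LYP-D3(BJ)/def2-SVP, 12.2 kcal/mol at B3LYP-D3(BJ)/def2-TZVP, 12.1 kcal/mol at M06-2X/6-311+G(d,p), 12.8 kcal/mol at ωB97X-D/6-311+G(d,p) and 13.5 kcal/mol at ωB97M-V/def2-TZVP. We can read each of these against the method that made the geometries. Set against B3LYP-D3(BJ)/def2-SVP, B3LYP-D3(BJ)/def2-TZVP//B3LYP-D3(BJ)/def2-SVP raises the barrier, counted from the separated molecules, by 4.7 kcal/mol; both barriers are in electronic energy in the gas phase. Next, set against B3LYP-D3(BJ)/def2-SVP, M06-2X/6-311+G(d,p)//B3LYP-D3(BJ)/def2-SVP raises the barrier, counted from the separated molecules, by 4.6 kcal/mol; both barriers are in electronic energy in the gas phase. Finally, set against B3LYP-D3(BJ)/def2-SVP, ωB97X-D/6-311+G(d,p)//B3LYP-D3(BJ)/def2-SVP raises the barrier, counted from the separated molecules, by 5.3 kcal/mol; both barriers are in electronic energy in the gas phase.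

That leaves the far side of the pass. The step reaches a reaction energy that comes to -25.0 kcal/mol in electronic energy between the separate, relaxed molecules of the two sides at ωB97M-V/def2-TZVP//B3LYP-D3(BJ)/def2-SVP in the gas phase. The blind forecast of -24.0 kcal/mol for the reaction energy in electronic energy between the separate, relaxed molecules of the two sides at ωB97M-V/def2-TZVP//B3LYP-D3(BJ)/def2-SVP in the gas phase came out 1.0 kcal/mol too high, which counts as a hit. We write down a reaction energy that comes to -17.1 kcal/mol in electronic energy between the minima at the two ends of the path at ωB97M-V/def2-TZVP//B3LYP-D3(BJ)/def2-SVP in the gas phase. We add a reaction energy that comes to -11.4 kcal/mol in electronic energy between the minima at the two ends of the path at B3LYP-D3(BJ)/def2-SVP in the gas phase.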